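The formyl member is drawn as `COC(=O)[N-:7][N+:1](C)=[CH2:6].O=C[CH:9]=[CH2:5]>>COC(=O)[N:7]1[N:1](C)[CH2:6][CH2:5][C@@H:9]1C=O`, and the methyl member as `COC(=O)[N-:7][N+:1](C)=[CH2:6].C[CH:9]=[CH2:5]>>COC(=O)[N:7]1[N:1](C)[CH2:6][CH2:5][C@H:9]1C`. One class holds both reactions shown: taken from left to right as drawn, either one is a 1,3-dipolar cycloaddition of an azomethine imine to an alkene.

The formyl member and the methyl member share one azomethine imine on the left-hand side, `COC(=O)[N-:7][N+:1](C)=[CH2:6]`: N1 carries a positive formal charge, a methyl group and a double bond to the methylene carbon C6, and N7, bonded to N1, carries a negative formal charge and a methoxycarbonyl group. Its partner is a terminal alkene with the double bond C5-C9, C5 being the methylene end: `O=C[CH:9]=[CH2:5]` in the formyl member and `C[CH:9]=[CH2:5]` in the methyl member. Each right-hand side is one neutral molecule, `COC(=O)[N:7]1[N:1](C)[CH2:6][CH2:5][C@@H:9]1C=O` for the formyl member and `COC(=O)[N:7]1[N:1](C)[CH2:6][CH2:5][C@H:9]1C` for the methyl member, with a five-membered ring of N7, N1, C6, C5 and C9. Two bonds form, C6-C5 and N7-C9. C6-N1 drops to a single bond, C5-C9 drops to a single bond, and the formal charges are gone. The one group changed stands on C9: formyl in the formyl member, methyl in the methyl member. On the left-hand side C9 is an alkene carbon; on the right-hand side it is a ring carbon bonded to N7 and C5. On both sides the group stands directly on an atom whose bonds change.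

A difference of 1.0 kcal/mol or less is too close to call; above that, the lower reaction energy is the more negative or less positive one; the level B3LYP-D3(BJ)/def2-SVP and electronic energy are common to the four reaction energies; right-hand side less left-hand side, taken between the separate, relaxed molecules of the two sides: that is either member's reaction energy; structures are not part of the comparison: reactants and products are the gas-phase ones in both media. The formyl member has a reaction energy of -49.2 kcal/mol in the gas phase, the methyl member one of -50.8 kcal/mol: a difference of 1.6 kcal/mol, and the methyl member lies lower. The formyl member's reaction energy in a conductor-like polarizable continuum model of acetonitrile amounts to -43.4 kcal/mol, the methyl member's to -46.6 kcal/mol, so that the methyl member lies 3.2 kcal/mol lower. Subtracting the formyl member's reaction energy from the methyl member's gives the energy of a formal exchange: the methyl member's reaction forwards, the formyl member's backwards. The shifts from the gas phase to the conductor-like model of acetonitrile are +5.8 kcal/mol (the formyl member) and +4.2 kcal/mol (the methyl member); the difference was -1.6 kcal/mol and becomes -3.2 kcal/mol: a change of 1.6 kcal/mol. For 288 counted pairs from 303 reactions of the class, the median shift of a reaction energy is 5.5 kcal/mol in size, the median change of a difference 0.8 kcal/mol; eight in ten differences change by 1.6 kcal/mol or less; of 200 pairs with a lower member in the gas phase, that member is still the lower in the conductor-like model of acetonitrile in 165, the other one in 3, and the call is too close in 32; the pairs counted for the class include this pair. On a further pair from this class, estimate the difference in the conductor-like model of acetonitrile by the one in the gas phase; eight times out of ten the two lie within 1.6 kcal/mol; in 165 of the 200 ranked pairs the lower member stays the same; for a single reaction energy the median shift is 5.5 kcal/mol: at least twice a difference's 0.8 kcal/mol; the accuracy of the continuum model is not what these counts test. This pair's own difference changes by 1.6 kcal/mol between the two settings, within the rule's 1.6 kcal/mol; the ranking is the same both times: the methyl member lies lower in the gas phase and in the conductor-like model of acetonitrile.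

How often such an estimate holds was counted on some computed cases of the class; for further cases it may hold less often.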